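We begin with nothing on the board but two structures and the arrow between them: `CC(C)(C)[CH:8]=[C:9]=O.O=[C:3]=[CH:4]Cl>>CC(C)(C)[C@H:8]1[C:9](=O)[C@H:4](Cl)[C:3]1=O`. The forecaster's first thought on seeing them was that the two molecules would play complementary roles. The step drawn here, read from left to right, is a [2+2] cycloaddition of two ketenes to a cyclobutane-1,3-dione. Names for the board: partner A is `CC(C)(C)[CH:8]=[C:9]=O`, which bears C8 and C9, and partner B is `O=[C:3]=[CH:4]Cl`, which bears C3 and C4. In the drawing, C8 carries the tert-butyl group and C9 is the carbonyl carbon bonded to it. In the other molecule, C4 carries the chlorine and C3 is the carbonyl carbon. The bonds C8-C3 and C9-C4 form. The ring of the product holds four carbon atoms and two carbonyl groups.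

The forecaster reasoned that the tert-butyl group would release electrons and make C8 the nucleophilic end of partner A. It reasoned that the chlorine should withdraw electrons and make C3 a better electrophile than the carbonyl carbon of an alkylketene. To the forecaster the best pairing was C8 attacking C3. C9-C4 was expected to close afterwards, with negative charge on partner B folding back onto C9. The forecaster inferred a saddle point with C8-C3 well advanced and C9-C4 long and only loosely engaged. It pictured one bond nearly made and the other barely begun, and it judged that the transition state would be central overall. The forecaster thought that the tert-butyl group next to C8 should push the barrier up, while the chlorine should pull it down. It argued that two molecules coming together should lose entropy and that forming a small ring should cost energy as well.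

Now we go to the saddle point itself and take the two new bonds one at a time. C8-C3 joins the carbon bearing the tert-butyl group to the carbonyl carbon of partner B, and the optimised structure has C8-C3 at 1.69 Å at the transition state. The forecast of 1.95 Å for C8-C3 was 0.26 Å too long. The ring of the product then has C8-C3 at 1.54 Å at the product end of the path.

Now C9-C4, which joins the carbonyl carbon of partner A to the carbon bearing the chlorine. The saddle point has C9-C4 at 2.67 Å at the transition state. The forecast of 2.60 Å for C9-C4 was 0.07 Å too short, which counts as a hit. In the ring of the product we find C9-C4 at 1.55 Å at the product end of the path.

Lengths alone leave open how far each bond has travelled, and for that we want bond orders. Bond orders are Wiberg bond orders in the IAO basis and charges are IAO charges, at B3LYP-D3(BJ)/def2-SVP. At the saddle point we see a C8-C3 bond order of 0.68 at the transition state and a C9-C4 bond order of 0.10. Inside the two ketene units the calculation has a C8-C9 bond order of 1.25 and a C4-C3 bond order of 1.46. On the scale from one end of the path to the other, C8-C3 stands at 73% of its change in bond order, and C9-C4 stands at 11% of its change in bond order. On average the two forming bonds stand at 42% of their change in bond order, and the calculation adds a synchronicity of 0.27 at the transition state. Where does that leave the saddle point on the way from complex to ring? The blind forecast that the transition state would be central holds: this is a central transition state.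

Next, the charge. Partner A has given up 0.45 e of charge at the transition state, and partner B has taken up 0.45 e of charge at the transition state. Let us write two atoms on the board, one from each partner. We set a charge of -0.36 e on C8 at the reactant end of the path beside a charge of -0.23 e on C8 at the transition state. We also set a charge of 0.42 e on C3 at the reactant end of the path beside a charge of 0.29 e on C3 at the transition state.

We should settle our terms before any energy goes up on the board. The level is ωB97M-V/def2-TZVP//B3LYP-D3(BJ)/def2-SVP in the gas phase and the energies are given in free energy (harmonic, 1 M), unless something else is named; a barrier is counted from the complex of the two partners. The frontier orbitals of the two partners come next. The gap from the HOMO of partner B to the LUMO of partner A at B3LYP-D3(BJ)/def2-SVP, 5.6 eV, is larger than the gap from the HOMO of partner A to the LUMO of partner B at B3LYP-D3(BJ)/def2-SVP, 4.1 eV.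

What does it cost to bend each partner into its shape at the saddle point? The electronic distortion energy of partner A at B3LYP-D3(BJ)/def2-SVP in the gas phase, 12.3 kcal/mol, is smaller than that of partner B, 28.2 kcal/mol.

From end to end, the path carries a reaction energy in free energy (harmonic, 1 M) between the minima at the two ends of the path at ωB97M-V/def2-TZVP//B3LYP-D3(BJ)/def2-SVP in the gas phase that comes to -22.3 kcal/mol. Last comes the climb itself, in free energy from the complex. With the saddle point and the minima on both sides kept as optimised at B3LYP-D3(BJ)/def2-SVP, the barrier in free energy (harmonic, 1 M) above the complex of the two partners in the gas phase comes to 17.0 kcal/mol at B3LYP-D3(BJ)/def2-SVP, 19.0 kcal/mol at M06-2X/def2-TZVP, 13.2 kcal/mol at PBE0-D3(BJ)/def2-TZVP, 17.5 kcal/mol at ωB97X-D/6-311+G(d,p) and 19.0 kcal/mol at ωB97M-V/def2-TZVP. The blind forecast of 30.0 kcal/mol for the barrier in free energy (harmonic, 1 M) above the complex of the two partners at ωB97M-V/def2-TZVP//B3LYP-D3(BJ)/def2-SVP in the gas phase was 11.0 kcal/mol too high.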